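`[CH:8]#[N+:9][S-:6].CO[C:4]#[CH:7]>>CO[c:4]1[s:6][n:9][cH:8][cH:7]1`

`c1ccc([C:8]#[N+:9][S-:6])cc1.CO[C:4]#[CH:7]>>CO[c:4]1[s:6][n:9][c:8](-c2ccccc2)[cH:7]1`

As drawn, from left to right, either reaction is a 1,3-dipolar cycloaddition of a nitrile sulfide to an alkyne.

Both reactions share the same alkyne, `[CH:7]#[C:4]OC`, whose triple bond C7-C4 carries a methoxy group on C4 and a hydrogen on C7. Both also share the same dipole skeleton: C8 is triple-bonded to N9, N9 bears a positive formal charge, and the S6 attached to it bears a negative one. In each reaction two bonds form, C8-C7 and S6-C4, and no bond breaks as drawn. The S6-N9 bond stays in place, and the triple bonds C8-N9 and C7-C4 of the reactants stand as ring bonds in the product. The one group that differs sits on C8. In the hydrogen member the nitrile sulfide is `[CH:8]#[N+:9][S-:6]`, with a hydrogen on C8. In the phenyl member it is `[S-:6][N+:9]#[C:8]c1ccccc1`, with a phenyl ring on C8. This group therefore stands directly on a reacting atom, one that gains a bond. Each product holds a five-membered isothiazole ring. The ring runs S6, N9, C8, C7, C4, with the methoxy group on C4 beside S6. The hydrogen member gives `COc1ccns1` and the phenyl member gives `COc1cc(-c2ccccc2)ns1`.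

The zero of both barriers is the separated molecules; which barrier is the lower is said only for gaps over 1.0 kcal/mol; the geometries come from B3LYP-D3(BJ)/def2-SVP for both levels; all barriers here are electronic energies in the gas phase. At B3LYP/def2-SVP the calculation gives 12.3 kcal/mol for the hydrogen member and 14.4 kcal/mol for the phenyl member, a gap of 2.1 kcal/mol with the hydrogen member as the lower. At B3LYP-D3(BJ)/def2-SVP, the hydrogen member has a barrier of 7.7 kcal/mol and the phenyl member one of 8.0 kcal/mol, a gap of 0.3 kcal/mol: too close to call. From B3LYP/def2-SVP to B3LYP-D3(BJ)/def2-SVP the hydrogen member's barrier moves by -4.6 kcal/mol and the phenyl member's by -6.4 kcal/mol; taken as the phenyl member's barrier less the hydrogen member's, the gap is +2.1 kcal/mol at B3LYP/def2-SVP and +0.3 kcal/mol at B3LYP-D3(BJ)/def2-SVP, a move of 1.8 kcal/mol. Across 312 counted pairs of 247 reactions in this class, the sizes of the moves have these medians: 7.7 kcal/mol for a barrier, 0.3 kcal/mol for a gap; for eight of ten gaps the move is 0.8 kcal/mol or less; counted over the 111 pairs whose gap is called at B3LYP/def2-SVP: the same order at B3LYP-D3(BJ)/def2-SVP in 79, the other order in 5, too close to call in 27; this pair is among those counted. As for a further pair of this class, take the gap at B3LYP/def2-SVP as the estimate of the gap at B3LYP-D3(BJ)/def2-SVP, usually to within 0.8 kcal/mol; a single barrier is another matter: its median move, 7.7 kcal/mol, is at least twice the gap's, 0.3 kcal/mol; these numbers leave aside how near either level comes to the truth. This pair's own move of the gap, 1.8 kcal/mol, lies beyond the 0.8 kcal/mol that covers eight cases of ten; and the order that is called at B3LYP/def2-SVP cannot be called at B3LYP-D3(BJ)/def2-SVP.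

How often such an estimate holds was counted on some computed cases of the class; for further cases it may hold less often.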